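`COc1ccc([C:5]2=[CH:6][C@@H:9](C)[C:3](=[O:7])[CH2:2]2)cc1>>COc1ccc([C:5](/[CH:6]=[CH:9]\C)=[CH2:2])cc1.[C-:3]#[O+:7]`

`C[C@@H:9]1[CH:6]=[C:5](C(F)(F)F)[CH2:2][C:3]1=[O:7]>>C/[CH:9]=[CH:6]\[C:5](C(F)(F)F)=[CH2:2].[C-:3]#[O+:7]`

As drawn, from left to right, either reaction is a cheletropic loss of carbon monoxide from a cyclic ketone to a diene.

Both reactions begin from a five-membered ring ketone with the same ring atoms: C3 carries the carbonyl oxygen O7, C2 is a methylene carbon, C9 is a stereocentre bearing a methyl group and one hydrogen, and C5 and C6 are joined by the ring's double bond. In the 4-methoxyphenyl member and in the trifluoromethyl member alike, two bonds break, C9-C3 and C2-C3, the two ring bonds of the carbonyl carbon. C3 departs with O7 as carbon monoxide, with C3-O7 rising to a triple bond, and the four remaining ring carbons stay joined as a chain: C9-C6 rises to a double bond, C5-C2 rises to a double bond, and C6-C5 drops to a single bond. No bond forms between atoms that were apart. The one group that is changed stands on C5: a 4-methoxyphenyl group, joined through a ring carbon, in the one member, and a trifluoromethyl group, joined through its carbon, in the other. C5 belongs to neither breaking bond. It is bonded to C2, which loses its bond to C3. The products of each member are carbon monoxide and an open-chain diene, with C2 as a methylene end, the changed group on C5, and the methyl group on C9, drawn cis to C5 across C9-C6.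

All barriers here are electronic energies in the gas phase; a barrier means, for both members, the height above the reactant at its lowest located minimum; no structure is optimised anew for either level: the geometries are those of B3LYP-D3(BJ)/def2-SVP; two barriers that lie 1.0 kcal/mol or less apart count as too close to call. The barriers at B3LYP-D3(BJ)/def2-SVP are 58.1 kcal/mol for the 4-methoxyphenyl member and 56.6 kcal/mol for the trifluoromethyl member, a gap of 1.5 kcal/mol with the trifluoromethyl member as the lower. For the 4-methoxyphenyl member the barrier at B3LYP-D3(BJ)/def2-TZVP is 54.1 kcal/mol, for the trifluoromethyl member it is 52.9 kcal/mol; the trifluoromethyl member's is the lower by 1.2 kcal/mol. The barriers move by -4.0 kcal/mol for the 4-methoxyphenyl member and by -3.7 kcal/mol for the trifluoromethyl member between B3LYP-D3(BJ)/def2-SVP and B3LYP-D3(BJ)/def2-TZVP; the gap between the two, counted as the trifluoromethyl member's barrier less the 4-methoxyphenyl member's, changes from -1.5 kcal/mol to -1.2 kcal/mol, by 0.3 kcal/mol. Across 320 counted pairs of 264 reactions in this class, a gap moves by 0.2 kcal/mol in the median where a barrier moves by 3.4 kcal/mol (sizes alone), and by 0.5 kcal/mol or less in eight pairs of ten; counted over the 131 pairs whose gap is called at B3LYP-D3(BJ)/def2-SVP: the same order at B3LYP-D3(BJ)/def2-TZVP in 107, the other order in none, too close to call in 24; the count holds this pair too. As for a further pair of this class, the gap at B3LYP-D3(BJ)/def2-TZVP is usually found within 0.5 kcal/mol of the gap at B3LYP-D3(BJ)/def2-SVP; a barrier by itself moves by 3.4 kcal/mol in the median, at least twice as far as a gap (0.2 kcal/mol); these numbers leave aside how near either level comes to the truth. This pair's gap moves by 0.3 kcal/mol, within the 0.5 kcal/mol that eight of ten keep; the order of the two holds, with the trifluoromethyl member the lower at B3LYP-D3(BJ)/def2-SVP as at B3LYP-D3(BJ)/def2-TZVP.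

How often such an estimate holds was counted on some computed cases of the class; for further cases it may hold less often.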